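`c1coc([C:9]#[N+:1][CH-:10][C:2]2=[C:8]([CH3:6])CCC2)c1>>c1coc(/[CH:9]=[N:1]/[CH:10]=[C:2]2/CCC[C:8]2=[CH2:6])c1`

`CCC[C:9]#[N+:1][CH-:10][C:2]1=[C:8]([CH3:6])CCC1>>CCC/[CH:9]=[N:1]/[CH:10]=[C:2]1/CCC[C:8]1=[CH2:6]`

Read from left to right, both reactions drawn here are of one class: each is a [1,6] shift of hydrogen from a methyl group, cis to the dipole on the far carbon of the vinyl group, to the nitrile carbon of a C-vinyl nitrile ylide, giving a 2-azatriene.

The 2-furyl member and the propyl member share one reacting skeleton: a nitrile ylide unit running C9, N1, C10, with the formal positive charge on N1 and the formal negative charge on C10. C10 carries one hydrogen and is bonded to C2, a carbon of a cyclopentene ring. C2 is double-bonded to C8, its neighbour in the ring, and the remaining three ring atoms are methylene groups. C8 bears the methyl group C6, and H6 is one of the three hydrogens on C6. In both reactions H6-C6 breaks and H6-C9 forms. C6-C8 rises to a double bond, C2-C10 rises to a double bond, and C8-C2 drops to a single bond. The one group that is changed sits on C9, the atom that gains H6: the 2-furyl member has a furan ring there, joined through the ring carbon next to its oxygen, and the propyl member has an unbranched chain of three carbons. Each product is a neutral azatriene with the chain C6, C8, C2, C10, N1, C9. In it C6 is a methylene end on the intact ring, and C9 is double-bonded to N1 and holds the former H6 and the changed group.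

Gaps of 1.0 kcal/mol or less are left uncalled; all barriers here are electronic energies in the gas phase; both members' barriers are counted from the reactant at its lowest located minimum; the energies at both levels rest on the geometries optimised at B3LYP-D3(BJ)/def2-SVP. At B3LYP-D3(BJ)/def2-SVP, the 2-furyl member has a barrier of 14.8 kcal/mol and the propyl member one of 14.1 kcal/mol; with 0.7 kcal/mol between the two, the barriers are too close to call. At ωB97M-V/def2-TZVP the barrier is 18.1 kcal/mol for the 2-furyl member and 17.0 kcal/mol for the propyl member, a gap of 1.1 kcal/mol with the propyl member as the lower. With the change of level the 2-furyl member's barrier moves by +3.3 kcal/mol and the propyl member's by +2.9 kcal/mol; the gap between the two, counted as the propyl member's barrier less the 2-furyl member's, changes from -0.7 kcal/mol to -1.1 kcal/mol, by 0.4 kcal/mol. Across 162 counted pairs of 148 reactions in this class, barriers move by 2.9 kcal/mol in the median, gaps by 0.4 kcal/mol, each taken without its sign; in eight of ten pairs the gap moves by 0.7 kcal/mol at most; 55 of the pairs have a gap that is called at B3LYP-D3(BJ)/def2-SVP: at ωB97M-V/def2-TZVP the order is kept in 45 of these, turned round in none and too close to call in 10; this pair is one of those counted. If a further pair of this class is in question, the gap at ωB97M-V/def2-TZVP is usually found within 0.7 kcal/mol of the gap at B3LYP-D3(BJ)/def2-SVP; the barriers themselves move at least twice as far: 2.9 kcal/mol in the median against 0.4 kcal/mol; how true either level is lies outside these numbers. Worked on this pair: a move of 0.4 kcal/mol, within the allowance of 0.7 kcal/mol; at B3LYP-D3(BJ)/def2-SVP the two are too close to call; at ωB97M-V/def2-TZVP the propyl member has the lower barrier.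

How often such an estimate holds was counted on some computed cases of the class; for further cases it may hold less often.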